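A: Start with the drawing: `C[C:2](/[CH:9]=[N:7]/c1ccc(-c2ccco2)cc1)=[N+:8]=[N-:6]>>C[c:2]1[cH:9][n:7](-c2ccc(-c3ccco3)cc2)[n:6][n:8]1`. C2 carries a methyl group and the diazo unit, with N8 bonded to it and N6 at the end. C9 bears one hydrogen and links C2 to the imine nitrogen N7. N7 carries a benzene ring with a furan ring at its para position.

B: Which bond has to form?

A: N7-N6 forms, and the product has a five-membered ring with three nitrogens. As drawn, from left to right, this step is a ring closure of an alpha-diazoimine to a 1,2,3-triazole.

B: Where was the geometry found?

A: The saddle point and the minima on both sides were optimised at B3LYP-D3(BJ)/def2-SVP in gas phase, and every other level here is a single point on those geometries. Unless something else is named, an energy here is an electronic energy at B3LYP-D3(BJ)/def2-SVP in the gas phase, and a barrier is counted from the minimum at the reactant end of the path.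

B: Two questions are open, then. What does each other level do to the barrier, and how high is the barrier at each level? Begin with the basis set.

A: Going from B3LYP-D3(BJ)/def2-SVP to B3LYP-D3(BJ)/def2-TZVP//B3LYP-D3(BJ)/def2-SVP, in electronic energy in the gas phase, raises the barrier, counted from the minimum at the reactant end of the path, by 1.3 kcal/mol.

B: Two more levels use that basis set. What do they do?

A: Going from B3LYP-D3(BJ)/def2-SVP to PBE0-D3(BJ)/def2-TZVP//B3LYP-D3(BJ)/def2-SVP, in electronic energy in the gas phase, raises the barrier, counted from the minimum at the reactant end of the path, by 1.3 kcal/mol. Next, going from B3LYP-D3(BJ)/def2-SVP to ωB97X-D/def2-TZVP//B3LYP-D3(BJ)/def2-SVP, in electronic energy in the gas phase, raises the barrier, counted from the minimum at the reactant end of the path, by 2.9 kcal/mol.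

B: And the remaining level, with its own basis set?

A: Going from B3LYP-D3(BJ)/def2-SVP to M06-2X/6-31G(d)//B3LYP-D3(BJ)/def2-SVP, in electronic energy in the gas phase, raises the barrier, counted from the minimum at the reactant end of the path, by 3.1 kcal/mol.

B: Now the barriers themselves, in that order. How high is the saddle point on the way to the new N7-N6 bond?

A: For this ring closure, the calculation starts from a barrier of 6.6 kcal/mol in electronic energy above the minimum at the reactant end of the path at B3LYP-D3(BJ)/def2-SVP in the gas phase. Next stands a barrier of 7.9 kcal/mol in electronic energy above the minimum at the reactant end of the path at B3LYP-D3(BJ)/def2-TZVP//B3LYP-D3(BJ)/def2-SVP in the gas phase. Then comes a barrier of 7.9 kcal/mol in electronic energy above the minimum at the reactant end of the path at PBE0-D3(BJ)/def2-TZVP//B3LYP-D3(BJ)/def2-SVP in the gas phase. After it stands a barrier of 9.5 kcal/mol in electronic energy above the minimum at the reactant end of the path at ωB97X-D/def2-TZVP//B3LYP-D3(BJ)/def2-SVP in the gas phase. The series closes with a barrier of 9.7 kcal/mol in electronic energy above the minimum at the reactant end of the path at M06-2X/6-31G(d)//B3LYP-D3(BJ)/def2-SVP in the gas phase.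

B: And what separates the triazole from the diazo reactant, level by level?

A: The ring closure carries a -20.9 kcal/mol reaction energy in electronic energy between the minima at the two ends of the path at B3LYP-D3(BJ)/def2-SVP in the gas phase. Next stands a -18.7 kcal/mol reaction energy in electronic energy between the minima at the two ends of the path at B3LYP-D3(BJ)/def2-TZVP//B3LYP-D3(BJ)/def2-SVP in the gas phase. Then comes a -25.6 kcal/mol reaction energy in electronic energy between the minima at the two ends of the path at PBE0-D3(BJ)/def2-TZVP//B3LYP-D3(BJ)/def2-SVP in the gas phase. After it stands a -24.9 kcal/mol reaction energy in electronic energy between the minima at the two ends of the path at ωB97X-D/def2-TZVP//B3LYP-D3(BJ)/def2-SVP in the gas phase. The series closes with a -26.1 kcal/mol reaction energy in electronic energy between the minima at the two ends of the path at M06-2X/6-31G(d)//B3LYP-D3(BJ)/def2-SVP in the gas phase.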